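`COC(=O)C[CH-:8][S@@+:4](C)[C:2](C)(C)[CH3:1]`

The ylide carbon C8 bears a formal negative charge and one hydrogen, and it is bonded to S4, which bears a formal positive charge. C8 also carries a methylene group that leads on to the ester group. S4 also carries a methyl group and the tertiary carbon C2. C2 holds three methyl groups, and one of these, C1, carries the hydrogen H1. The step as drawn is `COC(=O)C[CH-:8][S@@+:4](C)[C:2](C)(C)[CH3:1]>>COC(=O)C[CH2:8][S:4]C.C[C:2](C)=[CH2:1]`.

In this step H1-C8 forms, H1-C1 breaks, C2-S4 breaks and C1-C2 rises to a double bond. The products are the sulfide `COC(=O)CCSC` and the alkene `C=C(C)C`. The step drawn here, read from left to right, is an alpha',beta elimination of a free sulfonium ylide over five centres, the ylide carbon taking the beta hydrogen, giving an alkene and a sulfide.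

How high is the saddle point between these two ends? And which number answers that, once the kind of energy, the level and the medium are each named?

For the first number, the level is ωB97M-V/def2-TZVP//B3LYP-D3(BJ)/def2-SVP in the gas phase, the energies are given in electronic energy and a barrier is counted from the reactant at its lowest located minimum, unless something else is named. The calculation finds a 20.8 kcal/mol barrier at ωB97M-V/def2-TZVP//B3LYP-D3(BJ)/def2-SVP in the gas phase, in electronic energy, above the reactant at its lowest located minimum.

What happens to this figure when the bare electronic energy gives way to other kinds of energy? With zero-point energy included, the step has a 19.1 kcal/mol barrier at ωB97M-V/def2-TZVP//B3LYP-D3(BJ)/def2-SVP in the gas phase, in electronic energy with zero-point energy, above the reactant at its lowest located minimum. At B3LYP-D3(BJ)/def2-SVP in the gas phase, electronic energy with zero-point energy in place of electronic energy lowers the barrier, counted from the reactant at its lowest located minimum, by 1.7 kcal/mol. Passing on to enthalpy, the step shows an 18.7 kcal/mol barrier at ωB97M-V/def2-TZVP//B3LYP-D3(BJ)/def2-SVP in the gas phase, in enthalpy, above the reactant at its lowest located minimum. At B3LYP-D3(BJ)/def2-SVP in the gas phase, enthalpy in place of electronic energy lowers the barrier, counted from the reactant at its lowest located minimum, by 2.1 kcal/mol.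

The free energy of activation is the Gibbs energy of the saddle point minus that of the reactant, the quantity that transition state theory places in the exponent of the rate constant. For this elimination the calculation arrives at a 19.2 kcal/mol barrier at ωB97M-V/def2-TZVP//B3LYP-D3(BJ)/def2-SVP in the gas phase, in free energy (harmonic, 1 atm), above the reactant at its lowest located minimum. At B3LYP-D3(BJ)/def2-SVP in the gas phase, free energy (harmonic, 1 atm) in place of electronic energy lowers the barrier, counted from the reactant at its lowest located minimum, by 1.6 kcal/mol.

How are the low modes treated, and which standard state is chosen? The other treatment of the low modes goes with a 19.3 kcal/mol barrier at ωB97M-V/def2-TZVP//B3LYP-D3(BJ)/def2-SVP in the gas phase, in free energy (low modes after Grimme, 1 atm), above the reactant at its lowest located minimum. At B3LYP-D3(BJ)/def2-SVP in the gas phase, free energy (low modes after Grimme, 1 atm) in place of electronic energy lowers the barrier, counted from the reactant at its lowest located minimum, by 1.5 kcal/mol. The change of standard state comes with a 19.2 kcal/mol barrier at ωB97M-V/def2-TZVP//B3LYP-D3(BJ)/def2-SVP in the gas phase, in free energy (harmonic, 1 M), above the reactant at its lowest located minimum, and the two changes combined come with a 19.3 kcal/mol barrier at ωB97M-V/def2-TZVP//B3LYP-D3(BJ)/def2-SVP in the gas phase, in free energy (low modes after Grimme, 1 M), above the reactant at its lowest located minimum.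

What do other levels make of the very same structures? Level after level on the same structures (the saddle point and the minima on both sides, from B3LYP-D3(BJ)/def2-SVP), the barrier in electronic energy above the reactant at its lowest located minimum in the gas phase reads 10.5 kcal/mol at B3LYP-D3(BJ)/def2-SVP, 11.4 kcal/mol at B3LYP-D3(BJ)/6-31G(d), 14.0 kcal/mol at B3LYP-D3(BJ)/def2-TZVP, 19.4 kcal/mol at ωB97X-D/def2-TZVP and 20.8 kcal/mol at ωB97M-V/def2-TZVP.

Three of these can be read as shifts against the level of the geometry. With B3LYP-D3(BJ)/def2-SVP as the reference, B3LYP-D3(BJ)/6-31G(d)//B3LYP-D3(BJ)/def2-SVP moves the barrier, counted from the reactant at its lowest located minimum, by no more than 0.9 kcal/mol, in electronic energy in the gas phase: the two values count as about the same. With B3LYP-D3(BJ)/def2-SVP as the reference, B3LYP-D3(BJ)/def2-TZVP//B3LYP-D3(BJ)/def2-SVP gives a barrier, counted from the reactant at its lowest located minimum, that is 3.5 kcal/mol higher, in electronic energy in the gas phase. With B3LYP-D3(BJ)/def2-SVP as the reference, ωB97X-D/def2-TZVP//B3LYP-D3(BJ)/def2-SVP gives a barrier, counted from the reactant at its lowest located minimum, that is 8.9 kcal/mol higher, in electronic energy in the gas phase.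

What does a continuum around the ylide do to the barrier? At B3LYP-D3(BJ)/def2-SVP, in electronic energy, a conductor-like polarizable continuum model of acetonitrile in place of the gas phase raises the barrier, counted from the reactant at its lowest located minimum, by 1.2 kcal/mol. At B3LYP-D3(BJ)/def2-SVP, in electronic energy, a conductor-like polarizable continuum model of toluene in place of the gas phase moves the barrier, counted from the reactant at its lowest located minimum, by 0.6 kcal/mol: the two values count as about the same. At B3LYP-D3(BJ)/def2-SVP, in electronic energy, the SMD (solvation model based on density) continuum model of toluene in place of the gas phase moves the barrier, counted from the reactant at its lowest located minimum, by 0.0 kcal/mol: the two values count as about the same.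

Where does the step lead, once the sulfide and the alkene have formed?

The step shows a -37.3 kcal/mol reaction energy at B3LYP-D3(BJ)/def2-SVP in the gas phase, in electronic energy, between the minima at the two ends of the path.

The step has a -34.2 kcal/mol reaction energy at ωB97M-V/def2-TZVP//B3LYP-D3(BJ)/def2-SVP in the gas phase, in electronic energy, between the minima at the two ends of the path.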